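Start with the bonds to be made and broken in `Clc1ccccc1[C:8]#[N+:1][O-:4].C[C:6](F)=[CH2:7]>>C[C@:6]1(F)[O:4][N:1]=[C:8](c2ccccc2Cl)[CH2:7]1`. What has to form? Two new bonds: C8-C7 forms, and O4-C6 forms. What happens to the bonds already there? C8-N1 is drawn as a triple bond on the left and a double bond on the right, so C8-N1 drops to a double bond. C7-C6 is the double bond of the alkene, and C7-C6 drops to a single bond. O4-N1 is drawn as a single bond on both sides. Does anything leave? No: every atom of the two molecules stays in the product.

Now take the molecules one at a time. In the nitrile oxide, C8 carries the aryl ring, and that ring has its chlorine on the carbon next to the one bonded to C8. N1 bears a formal plus and O4 a formal minus. In the alkene, C6 bears fluorine and a methyl group, and C7 is a methylene end.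

Which end meets which? Read the product: O4 is bonded to C6, the carbon with the fluorine, and C8 is bonded to C7. Count the ring as drawn in the product: O4, N1, C8, C7 and C6, five atoms. The formal charges are gone, and C6 now has four different neighbours: fluorine, the methyl group, O4 and C7.

How many saddle points do you have to cross? One, and both new bonds belong to that same step. At the saddle point the reacting atoms form a ring of five atoms. So how high is it?

Energies are electronic, at B3LYP-D3(BJ)/def2-SVP; the barrier is counted from the complex of the two partners; each number in a solvent rests on single points at the gas-phase geometries and is set against the gas phase; 0.5 kcal/mol or less counts as about the same. For this step the calculation gives a barrier of 18.2 kcal/mol in the gas phase. In acetonitrile the conductor-like model lowers the barrier by 0.3 kcal/mol and SMD lowers it by 0.8 kcal/mol: the first counts as about the same as in the gas phase. In toluene the conductor-like model lowers the barrier by 0.1 kcal/mol and SMD lowers it by 0.3 kcal/mol: both count as about the same as in the gas phase. Acetonitrile and toluene leave the barrier about where the other does, 0.2 kcal/mol apart, both in the conductor-like model. Charges are IAO charges. The labelled atoms are C8, N1 and O4 of the nitrile oxide and C6 and C7 of the alkene: at them C8-C7 and O4-C6 form, C8-N1 drops to a double bond and C7-C6 drops to a single bond. The labelled atoms bear about as much charge, whatever its sign, at the transition state as at the reactant end of the path. In every 100 steps computed alike whose labelled atoms bear about as much charge, signs aside, at the transition state, acetonitrile in the conductor-like model lowers the barrier in 51, raises it in 16 and leaves it about the same in 33: this step belongs to the 33 with about the same barrier; in SMD acetonitrile lowers this step's barrier.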